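Start with the ring, everyone: at the transition state of `CC[C:3](C)=[N+:8]=[N-:6].C[CH:7]=[CH2:2]>>CC[C@:3]1(C)[N:8]=[N:6][C@H:7](C)[CH2:2]1` the reacting atoms form a ring of five atoms, and you can walk round it: C3, N8, N6, C7, C2, back to C3.

What goes into that ring? On the left stands `CC[C:3](C)=[N+:8]=[N-:6]`, a diazo compound. Its carbon C3 carries a methyl group and an ethyl group, and it is drawn with a double bond to N8, which bears the formal plus charge. N8 is doubly bonded in turn to the end nitrogen N6, which bears the formal minus charge. That gives you a chain of three atoms: C3, N8 and N6. Its partner is `[CH2:2]=[CH:7]C`, propene: C7 carries the methyl group and one hydrogen, and C2 is the methylene end of the double bond C2-C7.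

Now look at the right side, `CC[C@@:3]1(C)[CH2:2][C@@H:7](C)[N:6]=[N:8]1`. What has become of the two ends of the chain? C3 is bonded to C2, and N6 is bonded to C7. The drawing also tells you which carbon goes to which end: the methylene end C2 is joined to the carbon with the methyl and ethyl groups, and the methyl-bearing C7 is joined to nitrogen. C3-C2 and N6-C7 form in the same step, and the product is drawn as a five-membered ring. And the old bonds? C3-N8 drops to a single bond, and C2-C7 drops to a single bond. The formal charges are gone, and N8 and N6 are joined by a double bond inside the ring. C3 now has four single bonds: to N8, to C2, to the methyl group and to the ethyl group. C7 has four as well: to N6, to C2, to its methyl group and to its hydrogen.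

How high is the pass between these two sides?

Energies are electronic, at B3LYP-D3(BJ)/def2-SVP; the barrier is counted from the complex of the two partners; each number in a solvent rests on single points at the gas-phase geometries and is set against the gas phase; 0.5 kcal/mol or less counts as about the same.

The calculation finds a barrier of 13.7 kcal/mol in the gas phase for this step.

In the conductor-like model acetonitrile raises the barrier by 0.3 kcal/mol and toluene raises it by 0.2 kcal/mol: both count as about the same as in the gas phase.

In SMD acetonitrile raises the barrier by 0.2 kcal/mol and toluene raises it by 0.1 kcal/mol: both count as about the same as in the gas phase.

The conductor-like model and SMD lie within 0.5 kcal/mol of each other in the barrier, for each solvent.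

Charges are IAO charges.

The labelled atoms are C3, N8 and N6 of the diazo compound and C7 and C2 of propene: C3-C2 and N6-C7 form, while C3-N8 and C2-C7 each drop to a single bond.

The labelled atoms bear 0.15 e less charge, whatever its sign, at the transition state than at the reactant end of the path.

Of every 100 steps computed alike whose labelled atoms bear over 0.10 e less charge, signs aside, at the transition state, acetonitrile in the conductor-like model lowers the barrier in 31, leaves it about the same in 36 and raises it in 33: this step is one of the 36 with about the same barrier; in SMD acetonitrile leaves this step's barrier about the same.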